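`Fc1cccc([C:6]#[N+:4][CH-:10]/[CH:7]=[CH:3]\[CH3:1])c1`

Class, the two bonds to keep your eye on are H1-C1 and H1-C6, and here they are in the reaction as drawn: `Fc1cccc([C:6]#[N+:4][CH-:10]/[CH:7]=[CH:3]\[CH3:1])c1>>Fc1cccc(/[CH:6]=[N:4]/[CH:10]=[CH:7]\[CH:3]=[CH2:1])c1`. Read the two sides against each other. H1-C1 breaks and H1-C6 forms, so the hydrogen H1 leaves the methyl carbon C1 and ends up on C6, the carbon that carries the fluorinated ring. What else do you see in the drawing? C1-C3 rises to a double bond, C7-C10 rises to a double bond, C3-C7 drops to a single bond, and N4-C6 drops from a triple to a double bond. On the left, N4 carries a formal plus charge and C10 a formal minus charge; on the right, both charges are gone.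

As drawn, from left to right, this step is a [1,6] shift of hydrogen from a methyl group, cis to the dipole on the far carbon of the vinyl group, to the nitrile carbon of a C-vinyl nitrile ylide, giving a 2-azatriene.

The saddle point and the minima on both sides were optimised at B3LYP-D3(BJ)/def2-SVP, and every other level you meet today is a single point on those geometries. So two questions are open. How high is the barrier to this step? And how far does that number differ from level to level?

Unless something else is named, an energy here is an electronic energy at B3LYP-D3(BJ)/def2-SVP in the gas phase and a barrier is counted from the reactant at its lowest located minimum. For this step, the climb comes out as an 11.8 kcal/mol barrier above the reactant at its lowest located minimum, in electronic energy at B3LYP-D3(BJ)/def2-SVP in the gas phase. The step as a whole comes to a -26.7 kcal/mol reaction energy between the reactant and the product, each at its lowest located minimum, in electronic energy at B3LYP-D3(BJ)/def2-SVP in the gas phase.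

What do you get when only the basis set changes? One single point gives a 12.0 kcal/mol barrier above the reactant at its lowest located minimum, in electronic energy at B3LYP-D3(BJ)/6-31G(d)//B3LYP-D3(BJ)/def2-SVP in the gas phase. Beside it stands a -27.9 kcal/mol reaction energy between the reactant and the product, each at its lowest located minimum, in electronic energy at B3LYP-D3(BJ)/6-31G(d)//B3LYP-D3(BJ)/def2-SVP in the gas phase. With B3LYP-D3(BJ)/def2-SVP as the reference, B3LYP-D3(BJ)/6-31G(d)//B3LYP-D3(BJ)/def2-SVP moves the barrier, counted from the reactant at its lowest located minimum, by no more than 0.2 kcal/mol, in electronic energy in the gas phase: the two values count as about the same.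

Now take the next basis set. Here the calculation finds a 13.2 kcal/mol barrier above the reactant at its lowest located minimum, in electronic energy at B3LYP-D3(BJ)/def2-TZVP//B3LYP-D3(BJ)/def2-SVP in the gas phase. For the whole step you read a -27.3 kcal/mol reaction energy between the reactant and the product, each at its lowest located minimum, in electronic energy at B3LYP-D3(BJ)/def2-TZVP//B3LYP-D3(BJ)/def2-SVP in the gas phase. With B3LYP-D3(BJ)/def2-SVP as the reference, B3LYP-D3(BJ)/def2-TZVP//B3LYP-D3(BJ)/def2-SVP gives a barrier, counted from the reactant at its lowest located minimum, that is 1.4 kcal/mol higher, in electronic energy in the gas phase.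

What happens when you keep that basis set and take another functional? You arrive at an 11.4 kcal/mol barrier above the reactant at its lowest located minimum, in electronic energy at PBE0-D3(BJ)/def2-TZVP//B3LYP-D3(BJ)/def2-SVP in the gas phase. The step as a whole stands at a -27.3 kcal/mol reaction energy between the reactant and the product, each at its lowest located minimum, in electronic energy at PBE0-D3(BJ)/def2-TZVP//B3LYP-D3(BJ)/def2-SVP in the gas phase. With B3LYP-D3(BJ)/def2-SVP as the reference, PBE0-D3(BJ)/def2-TZVP//B3LYP-D3(BJ)/def2-SVP moves the barrier, counted from the reactant at its lowest located minimum, by no more than 0.4 kcal/mol, in electronic energy in the gas phase: the two values count as about the same.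

And one functional remains on our list. It yields a 14.1 kcal/mol barrier above the reactant at its lowest located minimum, in electronic energy at ωB97X-D/def2-TZVP//B3LYP-D3(BJ)/def2-SVP in the gas phase. Its value for the whole step is a -28.1 kcal/mol reaction energy between the reactant and the product, each at its lowest located minimum, in electronic energy at ωB97X-D/def2-TZVP//B3LYP-D3(BJ)/def2-SVP in the gas phase. With B3LYP-D3(BJ)/def2-SVP as the reference, ωB97X-D/def2-TZVP//B3LYP-D3(BJ)/def2-SVP gives a barrier, counted from the reactant at its lowest located minimum, that is 2.3 kcal/mol higher, in electronic energy in the gas phase.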